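`C[S:9]Cc1cccc(Cl)c1.COC(=O)[CH2:5][Br:8]`

Could you walk me through what happens when this sulfide meets this bromo ester?

Gladly, and we begin with what the drawing shows. S9 carries a methyl group and a benzyl group, and the ring of that benzyl group bears a chlorine atom. C5 is a methylene carbon bonded to Br8 and to the carbonyl carbon of a methyl ester. Here is the step as drawn: `C[S:9]Cc1cccc(Cl)c1.COC(=O)[CH2:5][Br:8]>>COC(=O)[CH2:5][S@+:9](C)Cc1cccc(Cl)c1.[Br-:8]`. The step drawn here, read from left to right, is a bimolecular alkylation of a sulfide by an alkyl halide to a sulfonium salt. S9-C5 forms and C5-Br8 breaks, so one bond is made and one is lost. The sulfur starts neutral and ends with a formal positive charge, and Br8 ends as a bromide ion.

From the structures alone one would expect the following. The forecaster pictured S9 attacking C5 from the side opposite Br8. It reasoned that the two bond changes would be coupled. The forecaster concluded that they would change together, with neither clearly leading. The path should run in one stage, through a single transition state and no intermediate plateau. The ester carbonyl beside C5 should help the attack, and bromide should leave easily. The forecaster thought the polar medium would ease the charge separation. The chlorine on the ring would sit too remote to matter much. Creating charges from neutral partners should cost something against all this. The forecaster inferred a figure for the barrier from this balance. The step from neutral partners to separated ions should not be strongly downhill, and the forecaster judged the transition state central for that reason.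

Now to the calculation. The level is B3LYP-D3(BJ)/ma-def2-SVP (with p functions on hydrogen) in a conductor-like polarizable continuum model of acetonitrile and the energies are given in electronic energy, unless something else is named; a barrier is counted from the complex of the two partners; the geometries were optimised in that medium too. By bond order is meant the Wiberg bond order in the IAO basis.

For S9-C5 and C5-Br8, at 4% of the stretch of the path in which the bonds change the electronic energy at B3LYP-D3(BJ)/ma-def2-SVP (with p functions on hydrogen) in a conductor-like polarizable continuum model of acetonitrile is 4.1 kcal/mol above the complex of the two partners, with S9-C5 at 2.96 Å (bond order 0.04), C5-Br8 at 2.00 Å (0.92).

Where does the transition state lie? The transition state lies at 53% of the stretch of the path in which the bonds change. The blind forecast that the transition state would be central holds: judged by how far the bond changes have come at the transition state, 49% on average (under 40% early, over 60% late), the transition state is central; the per cent of the stretch says where it lies on the way, which is another measure.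

How high is the climb? It comes out as a barrier in electronic energy above the complex of the two partners at ωB97M-V/def2-TZVP//B3LYP-D3(BJ)/ma-def2-SVP (with p functions on hydrogen) in a conductor-like polarizable continuum model of acetonitrile that comes to 21.8 kcal/mol. Beside that figure stands a barrier in electronic energy above the complex of the two partners at B3LYP-D3(BJ)/ma-def2-SVP (with p functions on hydrogen) in a conductor-like polarizable continuum model of acetonitrile that comes to 14.3 kcal/mol. The blind forecast of 17.0 kcal/mol for the barrier in electronic energy above the complex of the two partners at B3LYP-D3(BJ)/ma-def2-SVP (with p functions on hydrogen) in a conductor-like polarizable continuum model of acetonitrile was 2.7 kcal/mol too high.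

As to the sequence of the two bond changes, the blind forecast that the two bonds would change together along the path is left without a verdict here.

And how many stages does the path have? The forecast that the path would run in one stage holds: the path has a single stage.

Then look again at S9-C5 and C5-Br8: at 97% of the stretch of the path in which the bonds change the electronic energy at B3LYP-D3(BJ)/ma-def2-SVP (with p functions on hydrogen) in a conductor-like polarizable continuum model of acetonitrile is 1.3 kcal/mol above the complex of the two partners, with S9-C5 at 1.92 Å (bond order 0.89), C5-Br8 at 2.94 Å (0.06). At 97% of that stretch the path is not yet at its end: the energy there lies 7.8 kcal/mol above the minimum at the product end of the path. The calculation gives a reaction energy in electronic energy between the minima at the two ends of the path at B3LYP-D3(BJ)/ma-def2-SVP (with p functions on hydrogen) in a conductor-like polarizable continuum model of acetonitrile that comes to -6.5 kcal/mol.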